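`O=[N+]([O-])c1ccc([C:4]#[CH:5])cc1.C[B:9](C)[Cl:6]`

Notes to self, one saddle point, several levels.

The alkyne is terminal: C5 carries a hydrogen, and C4 carries a benzene ring with a nitro group in the para position. On the other partner, B9 carries two methyl groups and Cl6, and nothing else. Those are all the groups on the reacting atoms.

Drawn out, the step is `O=[N+]([O-])c1ccc([C:4]#[CH:5])cc1.C[B:9](C)[Cl:6]>>C[B:9](C)/[CH:5]=[C:4](/c1ccc([N+](=O)[O-])cc1)[Cl:6]`.

As drawn, from left to right, this step is a haloboration of an alkyne, boron and the halogen adding to one side over four centres.

Reading across the arrow: C5-B9 forms, C4-Cl6 forms, and B9-Cl6 breaks. That makes two new bonds and one lost. Boron ends up on the carbon that carries the hydrogen, and chlorine ends up on the carbon that carries the ring. C5-C4 is drawn triple on the left and double on the right.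

The saddle point and the minima on both sides were optimised at B3LYP-D3(BJ)/def2-SVP, and every other level here is a single point on those geometries. Two things are open. How high is the barrier at each level? And how far does each single point stand from the geometry's own level?

Unless the sentence names something else, read every energy as electronic energy at B3LYP-D3(BJ)/def2-SVP in the gas phase and every barrier as measured from the separated molecules. The geometry's own level gives a 13.9 kcal/mol barrier at B3LYP-D3(BJ)/def2-SVP in the gas phase, in electronic energy, above the separated molecules.

Now the other levels, one name at a time. Same functional, other basis set, on those same geometries: the calculation gives a 16.8 kcal/mol barrier at B3LYP-D3(BJ)/def2-TZVP//B3LYP-D3(BJ)/def2-SVP in the gas phase, in electronic energy, above the separated molecules. Back on the original basis set with another functional, the calculation has an 11.5 kcal/mol barrier at PBE0-D3(BJ)/def2-SVP//B3LYP-D3(BJ)/def2-SVP in the gas phase, in electronic energy, above the separated molecules. The remaining level differs in both functional and basis set, and it comes out at an 18.5 kcal/mol barrier at M06-2X/6-31G(d)//B3LYP-D3(BJ)/def2-SVP in the gas phase, in electronic energy, above the separated molecules.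

What about the two ends of the path, reactants against product? The starting figure is a reaction energy of -14.5 kcal/mol at B3LYP-D3(BJ)/def2-SVP in the gas phase, in electronic energy, between the separate, relaxed molecules of the two sides. In the same sequence of names, the other basis set, on those same geometries, has a reaction energy of -11.0 kcal/mol at B3LYP-D3(BJ)/def2-TZVP//B3LYP-D3(BJ)/def2-SVP in the gas phase, in electronic energy, between the separate, relaxed molecules of the two sides. The other functional on the original basis set has a reaction energy of -17.7 kcal/mol at PBE0-D3(BJ)/def2-SVP//B3LYP-D3(BJ)/def2-SVP in the gas phase, in electronic energy, between the separate, relaxed molecules of the two sides. The remaining level has a reaction energy of -12.7 kcal/mol at M06-2X/6-31G(d)//B3LYP-D3(BJ)/def2-SVP in the gas phase, in electronic energy, between the separate, relaxed molecules of the two sides.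

Back to the barrier, for the shifts, keeping the sequence used so far. Take the other basis set: with B3LYP-D3(BJ)/def2-SVP as the reference, B3LYP-D3(BJ)/def2-TZVP//B3LYP-D3(BJ)/def2-SVP gives a barrier, counted from the separated molecules, that is 2.9 kcal/mol higher, in electronic energy in the gas phase. For the other functional on the original basis set, with B3LYP-D3(BJ)/def2-SVP as the reference, PBE0-D3(BJ)/def2-SVP//B3LYP-D3(BJ)/def2-SVP gives a barrier, counted from the separated molecules, that is 2.4 kcal/mol lower, in electronic energy in the gas phase. And for the remaining level, with B3LYP-D3(BJ)/def2-SVP as the reference, M06-2X/6-31G(d)//B3LYP-D3(BJ)/def2-SVP gives a barrier, counted from the separated molecules, that is 4.6 kcal/mol higher, in electronic energy in the gas phase.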